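The drawing of the step shows which groups sit at the reacting atoms: `C/[C:4](c1c(F)c(F)c(F)c(F)c1F)=[S+:7]\[O-:2].FC(F)(F)[C:3]#[CH:5]>>C[C@@:4]1(c2c(F)c(F)c(F)c(F)c2F)[S:7][O:2][CH:5]=[C:3]1C(F)(F)F`. Partner A is `C/[C:4](=[S+:7]\[O-:2])c1c(F)c(F)c(F)c(F)c1F`, which bears O2, C4 and S7, and partner B is `[CH:5]#[C:3]C(F)(F)F`, which bears C3 and C5. C4 carries a methyl group and a pentafluorophenyl ring, and it is double-bonded to S7. S7 bears a formal positive charge and is joined to O2, which bears a formal negative charge. C3 carries the trifluoromethyl group, and C5 is the terminal alkyne carbon with its hydrogen. The step drawn here, read from left to right, is a 1,3-dipolar cycloaddition of a sulfine (a thiocarbonyl oxide) to an alkyne. Two bonds form, C4-C3 and O2-C5, while C4-S7 drops to a single bond and C3-C5 drops to a double bond. The product is a five-membered ring that holds C4, S7, O2, C5 and C3.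

The forecaster reasoned that the two partners would make a poor electronic match. It thought that joining C4 to C3 would be costly with both carbons substituted. Both effects should push the barrier above that of a well-matched pair. At the transition state C4-C3 was expected to be the more developed bond, since the forecaster judged a carbon-carbon bond to be the stronger and more covalent one, mistakenly as to strength, for a typical carbon-oxygen single bond is about as strong or slightly stronger. O2-C5 should trail as the longer and more ionic contact.

The next question is the geometry of the saddle point. Along the path the bonds change in one stage. The optimised structure has 2.38 Å for C4-C3 and 1.99 Å for O2-C5 at the transition state. The forecast of 2.22 Å for C4-C3 was 0.16 Å too short. For the oxygen contact, the forecast of 2.36 Å for O2-C5 was 0.37 Å too long. The new ring reaches its final form with C4-C3 at 1.53 Å at the product end of the path and O2-C5 at 1.34 Å.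

The bond orders are of Wiberg's kind, in the IAO basis and the charges are IAO charges, at B3LYP-D3(BJ)/def2-SVP. C4-C3 has covered 26% of the way to its product bond order at the transition state, and O2-C5 has covered 33% of the way to its product bond order. As to the two forming bonds, the blind forecast that C4-C3 would be further along than O2-C5 at the transition state has the numbers leaning against it: they put O2-C5 ahead, though not by enough on every measure for a firm call. Among the bonds present from the start, the calculation has a bond order of 1.30 for C4-S7 at the transition state, a bond order of 2.45 for C3-C5 and a bond order of 1.13 for S7-O2. Where on the path does this leave the saddle point? On average the two forming bonds stand at 29% of their change in bond order, and this is an early transition state.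

Which partner gives electrons on the way there? Partner A has given up 0.07 e of charge at the transition state, and partner B has taken up 0.07 e of charge at the transition state. The frontier orbitals of the separate partners stand beside this charge flow: the gap from the HOMO of partner A to the LUMO of partner B at B3LYP-D3(BJ)/def2-SVP, 6.5 eV, is larger than the gap from the HOMO of partner B to the LUMO of partner A at B3LYP-D3(BJ)/def2-SVP, 6.2 eV.

Energies come next, and the level is ωB97M-V/def2-TZVP//B3LYP-D3(BJ)/def2-SVP in the gas phase and the energies are given in electronic energy, unless something else is named; a barrier is counted from the complex of the two partners. What does it cost to bend each partner into shape? The electronic distortion energy of partner A at B3LYP-D3(BJ)/def2-SVP in the gas phase, 14.0 kcal/mol, is larger than that of partner B, 12.0 kcal/mol. Opposite this stands an electronic interaction energy of -17.5 kcal/mol between the two distorted partners at the transition state at B3LYP-D3(BJ)/def2-SVP in the gas phase. How high is the step itself? The calculation gives a 26.3 kcal/mol barrier in electronic energy above the complex of the two partners at ωB97M-V/def2-TZVP//B3LYP-D3(BJ)/def2-SVP in the gas phase. The blind forecast of 21.0 kcal/mol for the barrier in electronic energy above the complex of the two partners at ωB97M-V/def2-TZVP//B3LYP-D3(BJ)/def2-SVP in the gas phase was 5.3 kcal/mol too low. The step closes with a reaction energy in electronic energy between the minima at the two ends of the path at ωB97M-V/def2-TZVP//B3LYP-D3(BJ)/def2-SVP in the gas phase that comes to -47.4 kcal/mol.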